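On seeing `C1(/[C@@](/C(S)=N\C)(c2cccnc2)[CH2:2]CCC1)=C\COc1ccc(cc1)[N+](=O)[O-].c1c2C(=O)[N:9](C(c2ccc1)=O)[O:1]>>C(Oc1ccc(cc1)[N+]([O-])=O)/C=C1/[C@@](c2cccnc2)([CH:2]CCC1)/C(=N\C)S.O=C1c2ccccc2C([N:9]1[OH:1])=O`, the forecaster thought that the oxygen radical of the phthalimide oxyl would remove a hydrogen atom from C2 of the ring. The forecaster saw the structures, the bonds that change, the method and what was asked, and no number. This is a hydrogen atom transfer to the phthalimide N-oxyl radical.

The forecaster reasoned that C2 was an ordinary ring carbon next to the quaternary carbon. The forecaster judged that C2 was not allylic, because the alkene lay on the other side of that quaternary centre. The carbon radical left behind should gain little stabilisation. The forecaster reasoned that the carbon-hydrogen bond being broken was clearly stronger than the oxygen-hydrogen bond being formed, since it pictured the oxygen radical as stabilised and its hydroxy form as weakly bonded. The step should therefore be uphill. The forecaster argued that the oxygen radical with its two carbonyl groups would favour hydridic hydrogens, but the electron-poor groups on the neighbouring quaternary centre should limit that help. The forecaster expected weak contacts between the partners to be partly given up at the saddle point, and it thought that the loss of zero-point energy in the stretching mode would lower the barrier slightly. Because the step was expected to be uphill, the forecaster pictured a late transition state. C2-H2 should be stretched there, and H2-O1 should be short.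

From here on, gas-phase free energy (298 K and 1 atm, Grimme's treatment of low modes) is meant, counted from the two partners' complex. Both energies and geometries were produced by a neural network potential named OrbMol v2. The potential was built to copy ωB97M-V with def2-TZVPD. Each electronic energy carries a correction from a small network taught on related steps at the potential's target DFT level.

The step has a barrier that comes to 23.0 kcal/mol. The blind guess of 19.0 kcal/mol for the barrier lay 4.0 kcal/mol too low. The same step carries a reaction energy that comes to 14.8 kcal/mol from one end of the path to the other, where the products stay together as one complex. Just one starting arrangement and conformer of the partners was followed.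

Now the geometry, beginning on the oxyl. The bond beside the reacting oxygen appears with N9-O1 at 1.26 Å at the path's reactant end, N9-O1 measuring 1.32 Å in the transition structure and N9-O1 measuring 1.36 Å at the product end of the path.

Then the hydrogen between C2 and O1. The bond that breaks shows C2-H2 of length 1.09 Å at the path's start and C2-H2 measuring 1.35 Å in the transition structure. The forecast of 1.33 Å for C2-H2 lay 0.02 Å too short. The bond that forms shows H2-O1 measuring 0.98 Å at the end of the path and H2-O1 measuring 1.20 Å at the saddle point. The forecast of 1.20 Å for H2-O1 turned out right to the printed digit. The correction enters the electronic energy only, and the thermal terms are the potential's own.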